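The reactant `C=[C:4](C)[CH2:6][C:8](=[O:2])ON` carries three groups around the atoms that react. C4 is the inner carbon of an isopropenyl unit: it bears a methyl group and a terminal methylene group, and it is joined to the methylene carbon C6. C6 in turn is joined to C8, the carbonyl carbon of an ester whose single-bonded oxygen carries an amino group. O2 is the carbonyl oxygen on C8. In the product `C=[C:4](C)[O:2][C:8](=[CH2:6])ON` the isopropenyl carbon stands on O2, and C6 has become a terminal methylene group on C8. As drawn, C4-O2 forms and C4-C6 breaks, while C8-C6 rises to a double bond and C8-O2 drops to a single bond. The labelled reaction is `C=[C:4](C)[CH2:6][C:8](ON)=[O:2]>>C=[C:4](C)[O:2][C:8](ON)=[CH2:6]`. The four reacting atoms C4, C6, C8 and O2 make up a ring of four atoms at the transition state.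

What would one expect from these structures alone? The forecaster reasoned that a shift of one sigma bond across one pi bond in a four-membered cyclic arrangement should be hard to reach and should cost a great deal of energy. It mistakenly thought that the double bond on C4 could steady positive character there, though a cation at C4 would be vinylic, with no allylic stabilisation; it also thought that the fragment of C6, C8 and O2 could carry the matching negative charge. The forecaster judged that this supposed help would leave the basic difficulty of the four-centre arrangement in place. The forecaster argued that the carbon-carbon bond would loosen before the bond to oxygen closes, since it thought the former weaker and the fragment able to hold the charge. It expected an energy balance near neutral and a bridged geometry, so the saddle point should lie about midway. The forecaster pictured a single continuous passage through one transition state.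

Two conventions come before the numbers. For the energies, the level is B3LYP-D3(BJ)/def2-SVP in the gas phase and the energies are given in electronic energy, unless something else is named; a barrier is counted from the minimum at the reactant end of the path. For the electronic descriptors, the charges are IAO charges and the bond orders are of Wiberg's kind, in the IAO basis.

The place to look at on the way from reactant to product is the top of the profile, where C4 bridges C6 and O2: at 56% of the stretch of the path in which the bonds change the electronic energy at B3LYP-D3(BJ)/def2-SVP in the gas phase is 88.4 kcal/mol above the minimum at the reactant end of the path, with C4-O2 at 1.78 Å (bond order 0.49), C4-C6 at 2.09 Å (0.45). The climb to this point amounts to an 88.4 kcal/mol barrier in electronic energy above the minimum at the reactant end of the path at B3LYP-D3(BJ)/def2-SVP in the gas phase. A single-point refinement on the same geometry yields an 89.3 kcal/mol barrier in electronic energy above the minimum at the reactant end of the path at ωB97M-V/def2-TZVP//B3LYP-D3(BJ)/def2-SVP in the gas phase. On the height, the blind forecast of 52.0 kcal/mol for the barrier in electronic energy above the minimum at the reactant end of the path at B3LYP-D3(BJ)/def2-SVP in the gas phase lies 36.4 kcal/mol under the calculated value.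

Where on the path does this saddle point stand? The blind forecast that the transition state would be central holds: judged by how far the bond changes have come, the transition state is central.

Beyond the top, what remains to inspect is the contact of C4 with its old and its new partner close to the product end of the stretch. There, at 95% of the stretch of the path in which the bonds change the electronic energy at B3LYP-D3(BJ)/def2-SVP in the gas phase is 56.4 kcal/mol above the minimum at the reactant end of the path, with C4-O2 at 1.51 Å (bond order 0.89), C4-C6 at 2.35 Å (0.05).

Now the sequence of the two bonds to C4. The blind forecast that C4-C6 would change before C4-O2 along the path stays open: the calculation does not settle it. As to the form of the profile as a whole, the forecast that the path would run in one stage holds: the path runs in one stage.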